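`C=C[C:6]#[N+:7][O-:1].O=C1C=CC(=O)[CH:2]=[C:3]1Br`

Which bonds change when a vinyl-bearing nitrile oxide adds to bromobenzoquinone, and how high is the barrier of that step?

The bonds change in a ring of five reacting atoms at the saddle point, C6, N7, O1, C3 and C2, in the reaction `C=C[C:6]#[N+:7][O-:1].O=C1C=CC(=O)[CH:2]=[C:3]1Br>>C=C[C:6]1=[N:7][O:1][C@@:3]2(Br)C(=O)C=CC(=O)[C@@H:2]12`. On the left stands the nitrile oxide: C6 is triply bonded to N7, N7 bears a formal plus charge, O1 bears a formal minus charge, and a vinyl group is attached to C6. Beside it stands the quinone, a six-membered ring with two carbonyl groups and two carbon-carbon double bonds. One of these double bonds, C2-C3, is the one that reacts. C3 bears the bromine, C2 bears a hydrogen, and each of the two is bonded to a carbonyl carbon. The other ring double bond has a hydrogen on each of its carbons and stands unchanged in the product.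

The nitrile oxide offers two ends, C6 and O1, and the quinone offers two neighbouring carbons, C2 and C3. The product as drawn pairs them: C6-C2 forms and O1-C3 forms in the same step. C2-C3 drops to a single bond. C6-N7 is drawn triple on the left and double on the right, and N7-O1 is drawn single on both sides. The formal charges on N7 and O1 are absent from the product. Every atom of both reactants is still present: the bromine remains on C3 and the hydrogen on C2.

The product has a new five-membered ring of C6, N7, O1, C3 and C2, fused to the six-membered ring along C2-C3. C3 now carries bromine, O1, C2 and a carbonyl carbon, while C2 carries hydrogen, C6, C3 and a carbonyl carbon, and both are drawn as defined stereocentres. What remains is the height of the barrier.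

Each number in a solvent rests on single points at the gas-phase geometries, in electronic energy at B3LYP-D3(BJ)/def2-SVP, and is set against the gas phase; the barrier is counted from the complex of the two partners; up to 0.5 kcal/mol counts as about the same. The calculation gives this addition a barrier of 14.7 kcal/mol in the gas phase. The vinyl group on C6 keeps its double bond in the product. The conductor-like model lowers the barrier by 0.2 kcal/mol in acetonitrile and lowers it by 0.2 kcal/mol in toluene: both count as about the same as in the gas phase. SMD leaves the barrier unchanged to the tenth of a kcal/mol in acetonitrile and raises it by 0.5 kcal/mol in toluene: both count as about the same as in the gas phase. Between the conductor-like model and SMD the barrier differs most for toluene: by 0.7 kcal/mol, SMD's being the higher. The quinone ring keeps its six atoms from reactant to product. By charge is meant the IAO charge. The labelled atoms are O1 and N7 of the nitrile oxide unit, C6 the carbon that bears the vinyl group, C2 the ring carbon that bears hydrogen and C3 the ring carbon that bears bromine; at them C6-C2 and O1-C3 form, C2-C3 drops to a single bond, C6-N7 is drawn triple on the left and double on the right, and N7-O1 is drawn single on both sides. The labelled atoms bear about as much charge, whatever its sign, at the transition state as at the reactant end of the path. Take 100 steps computed alike whose labelled atoms bear about as much charge, signs aside, at the transition state: acetonitrile in the conductor-like model lowers the barrier in 47 of them, leaves it about the same in 35 and raises it in 18; this step is among the 35 with about the same barrier; in SMD acetonitrile leaves this step's barrier about the same.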